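The structures as drawn, `[N-:1]=[N+:8]=[O:6].C[C:7](C1CCCC1)=[CH2:3]>>C[C@:7]1(C2CCCC2)[O:6][N:8]=[N:1][CH2:3]1`, place two groups on one alkene carbon: C7 bears a methyl group and a cyclopentyl ring, and C3 is a bare methylene end. The other reactant is a chain of three atoms, O6, N8 and N1, with O6 and N1 at its termini; N8 carries the formal positive charge and N1 the formal negative one.

The step drawn here, read from left to right, is a 1,3-dipolar cycloaddition of nitrous oxide to an alkene.

Two bonds form: O6-C7 joins the oxygen terminus to the substituted carbon, and N1-C3 joins the nitrogen terminus to the methylene end. In the same step, C7-C3 drops to a single bond and O6-N8 drops to a single bond. The product as drawn is a ring of five atoms, C7, O6, N8, N1 and C3, with a double bond between N8 and N1. C7 then bears four different groups: the methyl group, the cyclopentyl ring, O6 and C3.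

The height and the position of the transition state are what the drawing leaves open, and they are taken up along the path from the reactant end to the product end. The setting, unless another is named: electronic energy, B3LYP-D3(BJ)/def2-SVP, the gas phase, with a barrier measured from the complex of the two partners. By bond order is meant the Wiberg bond order in the IAO basis, by charge the IAO charge.

The atoms to watch are O6 and C7 on one side, N1 and C3 on the other: the point at 2% of the stretch of the path in which the bonds change has an electronic energy at B3LYP-D3(BJ)/def2-SVP in the gas phase of 14.3 kcal/mol above the complex of the two partners, with 2.50 Å for O6-C7 (bond order 0.05), 2.45 Å for N1-C3 (0.06).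

Where does the transition state lie? The transition state is reached at 42% of the stretch of the path in which the bonds change.

How high does the path stand there? The calculation gives a 25.6 kcal/mol barrier at B3LYP-D3(BJ)/def2-SVP in the gas phase, in electronic energy, above the complex of the two partners. Beside it stands a 30.2 kcal/mol barrier at ωB97M-V/def2-TZVP//B3LYP-D3(BJ)/def2-SVP in the gas phase, in electronic energy, above the complex of the two partners. At the transition state the reacting atoms form a ring of five atoms: C7, O6, N8, N1 and C3.

How far has the pair of forming bonds come at that point? The two forming bonds have made 38% of their change in bond order at the transition state, on average: by that measure (under 40% early, over 60% late) it is early; where it lies on the way, in per cent of the stretch, is another measure. Along the path the bonds change in one stage.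

Turning again to O6-C7 and N1-C3, the point at 73% of the stretch of the path in which the bonds change has an electronic energy at B3LYP-D3(BJ)/def2-SVP in the gas phase of 14.7 kcal/mol above the complex of the two partners, with 1.90 Å for O6-C7 (bond order 0.58), 1.66 Å for N1-C3 (0.83). At 73% of that stretch the path is not yet at its end: the energy there lies 20.7 kcal/mol above the minimum at the product end of the path. The step as a whole comes out with a -6.0 kcal/mol reaction energy at B3LYP-D3(BJ)/def2-SVP in the gas phase, in electronic energy, between the minima at the two ends of the path.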